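A methyl group, a bare ring nitrogen and a fused ring all sit beside the bond I care about in both of these molecules. The first is `[c:1]12[n:5]c(CC)n(c1cc[n:8][c:7]2-[c:2]1[cH:9]cc(Cl)c[c:6]1[CH3:3])[C@@H](CC)C1CC1`, compound P: a benzene ring with a chlorine opposite the axis, joined to a pyridine ring that carries a fused imidazole. The second is `[cH:15]1[c:13]([c:10]2[cH:16]cccc2cc1)-[c:17]1[n:11]([CH3:18])c(C(=O)N2CCC(CO)CC2)c(C)[n:14]1`, compound Q: a naphthalene joined through its ring carbon next to the fusion to an imidazole, whose far side holds a methyl group and an amide of piperidine with a hydroxymethyl arm. The origin of geometries and energies is the neural network potential OrbMol v2. The atom labels on the drawings are the ones I use below. In each the step is the passage of two linked aromatic rings through one plane. The axis is C7-C2 in compound P and C13-C17 in compound Q, and each joins a carbon of one ring to a carbon of the other. The partners differ, though: benzene meets pyridine in compound P, naphthalene meets imidazole in compound Q. The methyl group rides on a ring carbon in compound P and on a ring nitrogen in compound Q. The fused ring belongs to the partner holding the bare nitrogen in compound P, whereas in compound Q the bare nitrogen and the methyl group share the imidazole and the fused ring lies across the axis from them.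

Start with compound P. Of the four atoms beside the axis of compound P, C6 bears a methyl group, C9 bears a hydrogen, C1 belongs to a fused ring and N8 is bare. Going through the plane brings C1 of compound P past C9 and N8 past C6. In the first minimum the angle between the two ring planes of compound P is about 45°, at the transition state 0°, in the second minimum about 45°. The dihedral angle C1-C7-C2-C6 of compound P measures 180° at the saddle. On the edge where C1 of compound P faces C9, the closest contact at the transition state is N5···H9 at 2.09 Å. Where N8 of compound P passes C6, N8···H3 closes to 2.51 Å at the transition state. At the transition state the angle C7-C2-C6 of compound P comes to 123°; it is 122° in the first minimum and 122° in the second minimum. C7-C2 of compound P stays at 1.49 Å throughout. Barriers start from the starting minimum, as gas-phase electronic energy. Getting across takes a barrier of 2.9 kcal/mol for compound P. One starting conformer of each molecule was followed. The end minus the start of compound P is 0.0 kcal/mol, too little to call one the lower.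

Now compound Q. Of the four atoms beside the axis of compound Q, C15 bears a hydrogen, C10 belongs to a fused ring, N14 is bare and N11 bears a methyl group. Going through the plane brings C10 of compound Q past N14 and C15 past N11. In the first minimum the twist about C13-C17 of compound Q is about 55°, at the transition state 1°, in the second minimum about 60°. The torsion angle C10-C13-C17-N11 of compound Q is 179° in the transition state. At the transition state, where C10 of compound Q meets N14, H16···N14 is down to 2.06 Å. Where C15 of compound Q passes N11, the nearest approach is H15···H18 at 1.99 Å. The angle C15-C13-C17 of compound Q moves from 119° through 120° in the transition structure to 119°. C13-C17 of compound Q moves from 1.48 Å through 1.49 Å at the saddle to 1.48 Å. The potential was trained to match ωB97M-V/def2-TZVPD. The same turn here demands a climb of 8.0 kcal/mol to the saddle point for compound Q. The end of compound Q lies at 0.4 kcal/mol against the start, which counts as level. One way over the top was computed for each molecule, and more may exist. Away from the axis, compound P keeps an ethyl group on its imidazole carbon and a cyclopropyl-bearing carbon on its imidazole nitrogen, and compound Q keeps its amide arm. The molecules differ in more than the groups beside the axis. Set side by side, the two climbs read like this. Compound Q has the higher barrier, 5.1 kcal/mol above that of compound P.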